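How high is the barrier of the step `CC(C)/[CH:4]=[S+:2]/[O-:8].O=C[CH:5]=[CH2:7]>>CC(C)[C@H:4]1[S:2][O:8][C@H:5](C=O)[CH2:7]1`, how long are its two forming bonds at the transition state, and where on the path does that transition state stand?

The forecaster could see the structures, the bonds that change, the level and the medium, but it could see no number of the calculation. As drawn, from left to right, this step is a 1,3-dipolar cycloaddition of a sulfine (a thiocarbonyl oxide) to an alkene. Partner A is `CC(C)/[CH:4]=[S+:2]/[O-:8]`, which bears S2, C4 and O8, and partner B is `[CH2:7]=[CH:5]C=O`, which bears C5 and C7. S2 links C4 to O8 in partner A, with the isopropyl group on C4. C5 and C7 are the two carbons of the double bond in partner B, with the aldehyde group on C5. The new bonds C4-C7 and O8-C5 close a ring of five atoms: C4, S2, O8, C5 and C7.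

The forecaster reasoned that the aldehyde group would drain electron density from C7 and make it the electrophilic end. It expected C4 to be the nucleophilic end of the dipole. The forecaster thought that the main interaction would be the one between C4 and C7. It expected O8-C5 to trail that bond, since the internal substituted carbon should offer a less favourable contact. It guessed a distance for each bond on these lines, with the carbon-oxygen one the longer. The forecaster judged that both forming bonds would still be long and the ring still open, so the transition state should lie early. The forecaster reasoned that the complex of the partners would already stabilise them somewhat and that the climb from it would pay for distortion.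

Now the answer from the calculation. The path has a single stage, and the optimised saddle point carries a single imaginary frequency of 412i cm-1. The carbon-carbon contact appears as C4-C7 at 2.04 Å at the transition state, with C4-C7 at 1.55 Å at the product end of the path. The blind forecast of 2.20 Å for C4-C7 at the transition state was 0.16 Å too long. The carbon-oxygen contact appears as O8-C5 at 2.35 Å, with O8-C5 at 1.42 Å at the product end of the path. The blind forecast of 2.45 Å for O8-C5 at the transition state was 0.10 Å too long, which counts as a hit.

Next comes the question of how far the bonds have come, and here the charges are IAO charges and the bond orders are of Wiberg's kind, in the IAO basis, at B3LYP-D3(BJ)/def2-SVP. The saddle point has C4-C7 with a bond order of 0.49 at the transition state and O8-C5 with a bond order of 0.25. Among the partners' own bonds there are C4-S2 with a bond order of 1.25, C7-C5 with a bond order of 1.45 and S2-O8 with a bond order of 1.19. C4-C7 stands at 48% of its change in bond order, and O8-C5 stands at 25% of its change in bond order. The two forming bonds have made 37% of their change in bond order on average, with a synchronicity of 0.68 at the transition state. The blind forecast that the transition state would be early holds: the saddle point is early.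

Now the energy. What follows is electronic energy at ωB97M-V/def2-TZVP on geometries from B3LYP-D3(BJ)/def2-SVP in the gas phase wherever nothing else is named, with each barrier counted from the complex of the two partners. For the whole step the calculation gives a -30.9 kcal/mol reaction energy in electronic energy between the minima at the two ends of the path at ωB97M-V/def2-TZVP//B3LYP-D3(BJ)/def2-SVP in the gas phase. On the cost of reshaping the partners, the electronic distortion energy of partner A at B3LYP-D3(BJ)/def2-SVP in the gas phase, 13.6 kcal/mol, is larger than that of partner B, 9.5 kcal/mol. The 13.6 kcal/mol of electronic energy to distort partner A, the 9.5 kcal/mol of electronic energy to distort partner B and the electronic interaction energy of -18.5 kcal/mol between them add up to the barrier of 4.6 kcal/mol in electronic energy above the separated molecules at B3LYP-D3(BJ)/def2-SVP in the gas phase. The height asked for in the question is a barrier in electronic energy above the complex of the two partners at ωB97M-V/def2-TZVP//B3LYP-D3(BJ)/def2-SVP in the gas phase that comes to 20.8 kcal/mol. The blind forecast of 17.0 kcal/mol for the barrier in electronic energy above the complex of the two partners at ωB97M-V/def2-TZVP//B3LYP-D3(BJ)/def2-SVP in the gas phase was 3.8 kcal/mol too low.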